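Which bonds have to be made and broken here, and between which named atoms? Read them off the reaction as drawn: `C[C:4]#[C:5]C.FC(F)O[BH:7]OC(F)F>>C/[C:4](=[CH:5]\C)[B:7](OC(F)F)OC(F)F`. As drawn, from left to right, this step is a hydroboration of an alkyne by a free monomeric borane, boron and hydrogen adding to one side over four centres.

Take the bonds one by one. C4-B7 forms, C5-H7 forms, and B7-H7 breaks: H7 passes from B7 to C5. C4-C5 is a triple bond on the left and a double bond on the right.

Now, what are the molecules? On the left you have two. One is a four-carbon alkyne, in which C4 and C5 are the middle atoms and each carries one methyl group. The other is the borane, where B7 holds H7 and two difluoromethoxy groups, each tied to boron through its oxygen.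

And on the right? You have one molecule, an alkenyl borane. C4 bears a methyl group and B7, while C5 bears a methyl group and the former H7. Boron's three neighbours are C4 and the two oxygens. How does the double bond stand? The two methyl groups are cis across C4-C5, and B7 and H7 are cis as well.

A reaction energy is the difference between the separate, relaxed molecules of the two sides; both levels are run on one set of geometries, from B3LYP-D3(BJ)/def2-SVP; all energies are electronic energies in the gas phase. For this step the calculation gives a reaction energy of -38.8 kcal/mol at M06-2X/def2-TZVP and of -41.7 kcal/mol at ωB97M-V/def2-TZVP: the reaction energy shifts by -2.9 kcal/mol. Over 104 counted steps of this class, the median shift is -1.9 kcal/mol, with eight of ten between -2.3 kcal/mol and -1.4 kcal/mol; among those counted, this step lies under that span. For a further step of this class, take 1.9 kcal/mol off its reaction energy at M06-2X/def2-TZVP to estimate the one at ωB97M-V/def2-TZVP, allowing 0.5 kcal/mol, as far as that span reaches from the median; such a margin covers the move from one level to the other and says nothing of the error left at the second. Worked on this step, -38.8 kcal/mol less 1.9 kcal/mol makes -40.7 kcal/mol, where ωB97M-V/def2-TZVP gives -41.7 kcal/mol, 1.0 kcal/mol away, outside the margin.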